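In `CCOC(=O)[C:7]1=[C:5](C(F)(F)F)[N:6](C)[C:2](=[O:4])[C:1]1=O>>CCOC(=O)[C:7](/[C:5](C(F)(F)F)=[N:6]/C)=[C:1]=O.[C-:2]#[O+:4]`, the ring nitrogen N6 carries a methyl group, the neighbouring C5 a trifluoromethyl group, and C7 an ethyl ester group. C2 and C1 are adjacent carbonyl carbons: C2 bears O4, and C1 bears an unlabelled oxygen.

The step drawn here, read from left to right, is a loss of carbon monoxide from a pyrrole-2,3-dione to an imidoylketene.

What is the molecule on the left? It is one five-membered ring of four carbons and one nitrogen, with a carbon-carbon double bond in the ring and two carbonyl groups on adjacent ring carbons.

What stands on the right? There are two molecules: the open-chain imidoylketene `CCOC(=O)C(=C=O)/C(=N/C)C(F)(F)F` and carbon monoxide `[C-:2]#[O+:4]`. The small molecule consists of C2 and O4, and the imidoylketene holds every other ring atom.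

Which bonds are gone, and which are new? N6-C2 and C2-C1 break, and these are the two bonds that hold C2 in the ring. No pair of atoms is bonded on the right that was unbonded on the left.

What happens between atoms that stay bonded? N6-C5, single in the ring, rises to a double bond. C7-C5 drops to a single bond. C1-C7 rises to a double bond, which gives C1 two double bonds, one to C7 and one to its oxygen. C2-O4, double on the left, is drawn triple on the right, with a formal negative charge on C2 and a formal positive charge on O4.

What remains at the two broken ends? N6 has two carbon neighbours in place of three: the methyl carbon and C5. C1 has two neighbours in place of three: C7 and its oxygen.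

By reaction energy is meant the difference between the separate, relaxed molecules of the two sides; the two levels differ in how the energy is computed, not in the structures: the geometries are those of B3LYP-D3(BJ)/def2-SVP; the comparison is of electronic energies in the gas phase. At B3LYP-D3(BJ)/def2-SVP this step's reaction energy is 35.2 kcal/mol; at B3LYP-D3(BJ)/def2-TZVP it is 26.1 kcal/mol; the shift is -9.1 kcal/mol. For this class (226 counted steps), the median shift is -9.1 kcal/mol and eight of ten fall between -9.6 kcal/mol and -8.5 kcal/mol; this step, one of those counted, lies inside that span. For a further step of this class, its reaction energy at B3LYP-D3(BJ)/def2-SVP less 9.1 kcal/mol stands for the one at B3LYP-D3(BJ)/def2-TZVP, allowing 0.6 kcal/mol, as far as that span reaches from the median; such a margin covers the move from one level to the other and says nothing of the error left at the second. Worked on this step, 35.2 kcal/mol less 9.1 kcal/mol makes 26.1 kcal/mol: the value at B3LYP-D3(BJ)/def2-TZVP, to the tenth.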